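The frontier orbital energies of two molecules open the analysis of this step, and partner A is `COC[C:2]#[N+:1][S-:6]`, which bears N1, C2 and S6, and partner B is `[O:4]=[CH:8]c1cccc(F)c1`, which bears O4 and C8. The computed levels of the nitrile sulfide comprise the HOMO of partner A at -5.9 eV at B3LYP-D3(BJ)/def2-SVP and the LUMO of partner A at -0.8 eV at B3LYP-D3(BJ)/def2-SVP. Beside them stand the HOMO of partner B at -7.3 eV at B3LYP-D3(BJ)/def2-SVP and the LUMO of partner B at -2.1 eV at B3LYP-D3(BJ)/def2-SVP. Which filled orbital lies closer to the empty orbital of the other molecule, and which partner does that pairing mark as the one that gives electrons? The gap from the HOMO of partner B to the LUMO of partner A at B3LYP-D3(BJ)/def2-SVP, 6.5 eV, is larger than the gap from the HOMO of partner A to the LUMO of partner B at B3LYP-D3(BJ)/def2-SVP, 3.8 eV.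

The change to be followed is drawn as `COC[C:2]#[N+:1][S-:6].Fc1cccc([CH:8]=[O:4])c1>>COC[C:2]1=[N:1][S:6][O:4][C@@H:8]1c1cccc(F)c1`. As drawn, from left to right, this step is a 1,3-dipolar cycloaddition of a nitrile sulfide to a carbonyl group. This way round is one of two ways in which these two partners could add; calculation alone does not settle which way such partners take in an experiment.

Two bonds form, C2-C8 and S6-O4. The drawn triple bond C2-N1 becomes a double bond, and C8-O4 drops to a single bond. The product carries a five-membered ring. A methoxymethyl group stands on C2, while C8 bears a hydrogen and a fluorophenyl group. Do the two new bonds take shape in a single stage? How long are they at the saddle point, how far has each come, and what happens to the charge at the reacting atoms?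

The path has a single stage. The optimised saddle point shows 1.94 Å for C2-C8 and 2.38 Å for S6-O4 at the transition state. At the other end stand C2-C8 measuring 1.54 Å at the product end of the path and S6-O4 measuring 1.73 Å. The bond orders are of Wiberg's kind, in the IAO basis and the charges are IAO charges, at B3LYP-D3(BJ)/def2-SVP. The saddle point has C2-C8 with a bond order of 0.47 at the transition state and S6-O4 with a bond order of 0.32. The two drawn multiple bonds appear there as C2-N1 with a bond order of 2.01 and C8-O4 with a bond order of 1.46. C2-C8 has covered 50% of the way to its product bond order, and S6-O4 has covered 38% of the way to its product bond order. On average the two forming bonds stand at 44% of their change in bond order, and this is a central transition state.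

On the sulfur end of partner A, the path runs from S6 with a charge of -0.11 e at the reactant end of the path to S6 with a charge of 0.27 e at the transition state. On the carbonyl oxygen of partner B, it runs from O4 with a charge of -0.37 e at the reactant end of the path to O4 with a charge of -0.45 e at the transition state.

How high is the barrier that this structure stands for? Unless something else is named, barriers are counted from the separated molecules and given in free energy (low modes after Grimme, 1 atm), in the gas phase, at ωB97M-V/def2-TZVP//B3LYP-D3(BJ)/def2-SVP. The calculation arrives at a barrier that comes to 30.5 kcal/mol in free energy (low modes after Grimme, 1 atm) above the separated molecules at ωB97M-V/def2-TZVP//B3LYP-D3(BJ)/def2-SVP in the gas phase.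

What does it cost to bend each partner into shape? The electronic distortion energy of partner A at B3LYP-D3(BJ)/def2-SVP in the gas phase, 23.8 kcal/mol, is larger than that of partner B, 12.2 kcal/mol. The 23.8 kcal/mol of electronic energy to distort partner A, the 12.2 kcal/mol of electronic energy to distort partner B and the electronic interaction energy of -24.4 kcal/mol between them add up to the barrier of 11.6 kcal/mol in electronic energy above the separated molecules at B3LYP-D3(BJ)/def2-SVP in the gas phase.

Where does the step end? The ring product lies at a reaction energy of -8.9 kcal/mol in free energy (low modes after Grimme, 1 atm) between the separate, relaxed molecules of the two sides at ωB97M-V/def2-TZVP//B3LYP-D3(BJ)/def2-SVP in the gas phase.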